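`[CH:6]#[N+:7][CH2-:5].C[C:9](C1CC1)=[CH2:2]>>C[C@@:9]1(C2CC2)[CH:6]=[N:7][CH2:5][CH2:2]1`

`[CH:6]#[N+:7][CH2-:5].C[C:9](C=O)=[CH2:2]>>C[C@@:9]1(C=O)[CH:6]=[N:7][CH2:5][CH2:2]1`

Taken from left to right as drawn, each of the two reactions is a 1,3-dipolar cycloaddition of a nitrile ylide to an alkene.

The single change between the two reactions is one group: a cyclopropyl group in the cyclopropyl member, a formyl group in the formyl member. The left-hand side of each reaction holds two molecules: the nitrile ylide, with the atoms C6, N7 and C5 in a row, and an alkene with the double bond C9-C2. The right-hand side of each reaction is one molecule, which contains a five-membered ring with one nitrogen atom. Two bonds form, C6-C9 and C5-C2. The ring runs through C9, C6, N7, C5 and C2. C9-C2 drops to a single bond. The carbon-nitrogen triple bond of the ylide is a double bond on the right-hand side, and the formal charges on N7 and C5 are gone. The changed group sits directly on C9 on both sides: on the left-hand side C9 is an atom of the double bond, and on the right-hand side it is a ring atom bonded to C6 and C2.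

Only the kind of energy changes; level and medium stay B3LYP-D3(BJ)/def2-SVP and the gas phase; the structures of reactants and products were optimised once, at B3LYP-D3(BJ)/def2-SVP, and their harmonic frequencies come from that level too; reaction energies are ranked with their signs, the more negative being the lower, and not ranked at 1.0 kcal/mol or less apart; right-hand side less left-hand side, taken between the separate, relaxed molecules of the two sides: that is either member's reaction energy; the zero-point-corrected energy of a molecule is its electronic energy together with what its harmonic vibrations hold at absolute zero.

In electronic energy, -67.7 kcal/mol is computed as the reaction energy of the cyclopropyl member, -64.5 kcal/mol as that of the formyl member: a difference of 3.2 kcal/mol, and the cyclopropyl member lies lower.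

The cyclopropyl member has a reaction energy of -61.3 kcal/mol in the zero-point-corrected energy, the formyl member one of -58.4 kcal/mol; the difference comes to 2.9 kcal/mol, and the lower value belongs to the cyclopropyl member.

The difference, the formyl member's reaction energy less the cyclopropyl member's, is what a formal exchange would cost or give: the formyl member's reaction forwards together with the cyclopropyl member's backwards.

The step from electronic energy to the zero-point-corrected energy changes the reaction energy of the cyclopropyl member by +6.4 kcal/mol and that of the formyl member by +6.1 kcal/mol; the difference reads +3.2 kcal/mol in electronic energy and +2.9 kcal/mol in the zero-point-corrected energy and so changes by 0.3 kcal/mol.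

Within the class (328 counted pairs from 315 reactions), by size, reaction energies shift by 6.1 kcal/mol in the median and differences change by 0.2 kcal/mol; eight in ten differences change by no more than 0.4 kcal/mol; of 225 pairs with a lower member in electronic energy, that member is still the lower in the zero-point-corrected energy in 219, the other one in none, and the call is too close in 6; this pair is one of the pairs counted for the class.

If a pair is a new one of this class, take the difference as it stands in electronic energy and use that value in the zero-point-corrected energy: eight pairs out of ten stay within 0.4 kcal/mol; the ranking is kept in 219 of 225 ranked pairs; for a single reaction energy the median shift is 6.1 kcal/mol: at least twice a difference's 0.2 kcal/mol; agreement between the two settings is counted; the accuracy of the harmonic treatment is a separate matter.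

Carried over unchanged, this pair's difference would be off by 0.3 kcal/mol, within the 0.4 kcal/mol allowed; and the cyclopropyl member keeps the lower reaction energy from electronic energy to the zero-point-corrected energy.

How often such an estimate holds was counted on some computed cases of the class; for further cases it may hold less often.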